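Student: In this lactam a hydrogen moves from one ring carbon to its neighbour. Where along the path does that happen, and how high is the top?

Start with the drawing of the reactant, `C[C@@H:1]1[C:8](=O)[NH:4][CH:5]=[CH:6]1`. It is a ring of five atoms. C1 carries a methyl group and the hydrogen H1, and it is joined on one side to the carbonyl carbon C8 and on the other to C6. C6 is doubly bonded to C5, C5 is joined to N4, and N4, which bears a hydrogen of its own, is joined to C8. In the product, `C[C:1]1=[C:8]([O-])[NH+:4]=[CH:5][CH2:6]1`, the former H1 sits on C6. So C1-H1 breaks and C6-H1 forms. C1 and C6 are direct neighbours, so the reacting atoms C1, H1 and C6 make a ring of three atoms at the transition state. The drawing also shows C1-C8 rising to a double bond, C5-N4 rising to a double bond, and both C6-C5 and the bond from C8 to its oxygen dropping to single bonds. The oxygen on C8 is drawn with a negative charge and N4 with a positive one.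

What would one expect from the structures alone? A forecaster reasoned that the product, with its separated charges, should lie above the neutral reactant. It reasoned that the hydrogen would have to bridge two carbons at a small angle, which should make the shift costly. It thought the carbonyl group beside C1 and the lone pair on N4 would ease the transfer, but it still expected a costly climb. The forecaster argued that the transition state should therefore look like the product, and it expected the bond from C1 to H1 to give way ahead of the new bond to C6. It expected no intermediate on the way.

Now walk the path. Two conventions are needed for that: barriers are counted from the minimum at the reactant end of the path; unless something else is named they are given in electronic energy, in the gas phase, at B3LYP-D3(BJ)/def2-SVP, and the bond orders are of Wiberg's kind, in the IAO basis.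

Look at H1 while it still belongs to C1, and ask how close C6 has come: 26% into the stretch of the path in which the bonds change, the electronic energy at B3LYP-D3(BJ)/def2-SVP in the gas phase stands at 30.7 kcal/mol above the minimum at the reactant end of the path; C6-H1 is 1.52 Å long (bond order 0.13), C1-H1 is 1.16 Å long (0.74).

Next, where is the top? The calculation gives a barrier of 49.5 kcal/mol in electronic energy above the minimum at the reactant end of the path at B3LYP-D3(BJ)/def2-SVP in the gas phase. Beside it stands a barrier of 52.4 kcal/mol in electronic energy above the minimum at the reactant end of the path at ωB97M-V/def2-TZVP//B3LYP-D3(BJ)/def2-SVP in the gas phase. On the height, the blind forecast of 47.0 kcal/mol for the barrier in electronic energy above the minimum at the reactant end of the path at B3LYP-D3(BJ)/def2-SVP in the gas phase came out 2.5 kcal/mol too low. As for its place, the transition state lies at 63% of the stretch of the path in which the bonds change, and the blind forecast that the transition state would be late holds: judged by how far the bond changes have come, the transition state is late.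

Then look at the two bonds to H1 near the product end of the stretch: 94% into the stretch of the path in which the bonds change, the electronic energy at B3LYP-D3(BJ)/def2-SVP in the gas phase stands at 42.6 kcal/mol above the minimum at the reactant end of the path; C6-H1 is 1.13 Å long (bond order 0.82), C1-H1 is 1.86 Å long (0.04).

Do the two bonds to H1 change one by one? The calculation shows that C1-H1 reaches half of its change at 50% of the stretch of the path in which the bonds change, and that C6-H1 reaches half of its change at 52% of that stretch. On the sequence, the blind forecast that C1-H1 would change before C6-H1 along the path stays open: the calculation does not settle it. On the form of the path, the forecast that the path would run in one stage holds: along the path the bonds change in one stage.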